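In `Fc1cccc([C:5]#[N+:8][N-:6][C:7](c2ccccc2)=[O:2])c1>>Fc1cccc(-[c:5]2[o:2][c:7](-c3ccccc3)[n:6][n:8]2)c1`, which bonds have to be made and broken, and how far does the barrier of this step depend on the calculation behind it?

The step drawn here, read from left to right, is a ring closure of an N-acyl nitrile imine to a 1,3,4-oxadiazole.

C5-O2 is the one bond that has to be made. No bond has to be broken outright, and the other three changes are changes of order. C5-N8 drops from a triple to a double bond. C7-O2 drops from a double to a single bond. N6-C7 rises to a double bond.

Now look at where these atoms sit in the reactant. They form an open chain of five atoms, running C5, N8, N6, C7, O2. C5 carries a phenyl ring with a fluorine atom meta to it, and its other bond runs to N8 as a triple bond. N8 bears a formal positive charge and is singly bonded to N6, which bears a formal negative charge. The molecule as a whole is neutral. N6 is singly bonded to C7, the carbonyl carbon, which carries an unsubstituted phenyl ring and a double bond to O2. O2 bears nothing else and stands at the end of the chain, and C5 stands at the other end, so joining these two atoms closes a ring.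

The product holds that new five-membered ring, and no formal charges remain on it. O2 now links C5 and C7, each of which still bears its own phenyl ring, the fluorinated one on C5 and the unsubstituted one on C7.

The geometries come from B3LYP-D3(BJ)/def2-SVP; the barriers, electronic energies in the gas phase, count from the reactant at its lowest located minimum.

From M06-2X/def2-TZVP to ωB97M-V/def2-TZVP this step's barrier goes from 8.4 kcal/mol to 5.1 kcal/mol: by -3.3 kcal/mol.

That move has a median of -3.3 kcal/mol in its class (44 steps computed alike) and runs from -3.6 kcal/mol to -3.2 kcal/mol in eight of ten: this step lies inside that span.

Add the class's median to a barrier at M06-2X/def2-TZVP: in eight of ten or more of these steps the sum lay within 0.3 kcal/mol of the barrier at ωB97M-V/def2-TZVP; on a next step of the class allow for as much.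

For this step the sum is 5.1 kcal/mol and the barrier at ωB97M-V/def2-TZVP 5.1 kcal/mol: 0.0 kcal/mol apart, within the allowance.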